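`Cl/[CH:9]=[CH:1]/[CH:4]=[CH2:8].Fc1c(F)c(F)c(C[CH:3]=[O:7])c(F)c1F`

What stays the same? One molecule: the aldehyde `[O:7]=[CH:3]Cc1c(F)c(F)c(F)c(F)c1F`, with C3 as its carbonyl carbon and O7 as its oxygen. The other molecule is in both reactions a four-carbon diene that ends in a methylene group at C8. The chloro reaction, with labels on the reacting atoms, is `Cl/[CH:9]=[CH:1]/[CH:4]=[CH2:8].Fc1c(F)c(F)c(C[CH:3]=[O:7])c(F)c1F>>Fc1c(F)c(F)c(C[C@@H:3]2[CH2:8][CH:4]=[CH:1][C@H:9](Cl)[O:7]2)c(F)c1F`. C8-C3 forms, C9-O7 forms, and a six-membered ring closes; the trifluoromethyl reaction makes the same two bonds. Each transition state is endo, with the reacting atoms in a ring of six atoms.

What changes is one group on C9: chlorine in `[CH2:8]=[CH:4]/[CH:1]=[CH:9]/Cl`, a trifluoromethyl group in `[CH2:8]=[CH:4]/[CH:1]=[CH:9]/C(F)(F)F`. The group stands directly on an atom that gains a bond. C8, at the other end of the diene, carries only hydrogens in both.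

That leaves several things to establish. What happens to the barrier? What happens at C9-O7, the bond on the changed carbon? Does C8-C3, at the other end, register the change at all? Where does each step end?

Any answer needs its terms, and for energies they are these: energies are given in electronic energy at ωB97M-V/def2-TZVP//B3LYP-D3(BJ)/def2-SVP in the gas phase and a barrier is counted from the separated molecules, unless something else is named. On the barrier itself, from the chloro member to the trifluoromethyl member the barrier in electronic energy above the separated molecules at ωB97M-V/def2-TZVP//B3LYP-D3(BJ)/def2-SVP in the gas phase goes up by 2.6 kcal/mol, from 22.6 kcal/mol to 25.2 kcal/mol.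

That one number leaves the structures open, and each transition state has to be looked at in its own right. For any talk of how bonds change, the bond orders are of Wiberg's kind, in the IAO basis, at B3LYP-D3(BJ)/def2-SVP.

The group stands on C9. The next bond to ask about is C9-O7. How long is it in each optimised structure? C9-O7 at the transition state of the chloro member, 2.11 Å, is longer than that bond at the transition state of the trifluoromethyl member, 2.03 Å. The other forming bond needs the same check: C8-C3 at the transition state of the trifluoromethyl member, 2.03 Å, is longer than that bond at the transition state of the chloro member, 1.96 Å. Which of the two has come further in the chloro member? At the transition state of the chloro member, C8-C3 is further along than C9-O7.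

Lengths are one measure; what does the bond order say about the progress of the pair? The mean share of their change in bond order that the two forming bonds have made at the transition state of the chloro member, 40%, and that at the transition state of the trifluoromethyl member, 43%, are about the same. How evenly do the two bonds change? In the calculation, the synchronicity at the transition state of the trifluoromethyl member, 0.84, is larger than that at the transition state of the chloro member, 0.69. And where does each transition state stand on its path? The transition state of the chloro member is early, and the transition state of the trifluoromethyl member is central.

There remains the end of each step, where the ring is complete: the reaction energy in electronic energy between the separate, relaxed molecules of the two sides at ωB97M-V/def2-TZVP//B3LYP-D3(BJ)/def2-SVP in the gas phase for the chloro member, -31.4 kcal/mol, is lower than that for the trifluoromethyl member, -29.3 kcal/mol.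

A sceptic also asks what the barriers look like at the level of the geometries. There, the barrier in electronic energy above the separated molecules at B3LYP-D3(BJ)/def2-SVP in the gas phase for the chloro member, 15.8 kcal/mol, is lower than that for the trifluoromethyl member, 17.6 kcal/mol.

And what of the C8-C3 distance at the transition state: does the barrier go along with it?

In this pair the lower barrier in electronic energy above the separated molecules at ωB97M-V/def2-TZVP//B3LYP-D3(BJ)/def2-SVP in the gas phase goes with the shorter C8-C3 distance at the transition state.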